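In `CS[C:1]#[CH:5].C[S:9][OH:3]>>CS[C:1](=[CH2:5])[S@@:9](C)=[O:3]`, a methylthio group sits on C1 of the triple bond, and its sulfur is the atom next to that reacting carbon. The other alkyne carbon, C5, stands at the end of the chain and carries one hydrogen. The second molecule is small: S9 carries a methyl group and an oxygen, O3, and O3 carries H3. H3 moves from oxygen to carbon: the O3-H3 bond breaks and the C5-H3 bond forms. In the same step the C1-S9 bond forms, joining the sulfur of the second molecule to the alkyne carbon that holds the methylthio group. The C5-C1 bond goes from triple to double in the drawing. What is new in the product: C1 now bears two sulfur atoms, C5 is a methylene end with the former H3 as one of its two hydrogens, and S9 is a sulfoxide sulfur, drawn with a double bond to O3.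

For this reaction's class there is a card (a summary in numbers, counted over reactions of one class), made from 38 reactions that we computed ourselves; as drawn, each is a syn addition of a sulfenic acid to an alkyne over five centres, giving the vinyl sulfoxide; all of them pair ethyne or a terminal alkyne with methanesulfenic acid or another sulfenic acid; their size: 5 to 9 non-hydrogen atoms in all. From member to member of the card the group on the triple bond and the group on the sulfur of a sulfenic acid change. Energies are electronic energies at ωB97M-V/def2-TZVP//B3LYP-D3(BJ)/def2-SVP in the gas phase; a barrier counts from the separated molecules. The card's barriers: median 13.2 kcal/mol; eight in ten from 8.6 kcal/mol to 15.7 kcal/mol. Estimating each member by the median of all the others gives a mean absolute error of 1.9 kcal/mol, and 61% of the members come out within two kcal/mol. For this reaction, left out of the count, the card says 13.2 kcal/mol. For this reaction the calculation gives a barrier of 11.6 kcal/mol. Among the card's barriers this one lies inside the span that holds eight of ten. By 1.6 kcal/mol the estimate is too high: a miss about as large as the card's mean error, 1.9 kcal/mol. At the saddle point, eight of ten of the card's reactions show C5-H3 at 1.43 Å to 1.59 Å; estimate 1.45 Å, calculation 1.46 Å; eight of ten of the card's reactions show C1-S9 at 2.32 Å to 2.42 Å; estimate 2.38 Å, calculation 2.44 Å; eight of ten of the card's reactions show O3-H3 at 1.08 Å to 1.17 Å; estimate 1.16 Å, calculation 1.15 Å.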